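`CO[B:1](OC)[CH2:2]/[CH:6]=[CH:9]/Cl.[CH2:4]=[O:7]`

The bonds to be made are C9-C4 and B1-O7, and the bond to be broken is C2-B1, in this reaction: `CO[B:1](OC)[CH2:2]/[CH:6]=[CH:9]/Cl.[CH2:4]=[O:7]>>CO[B:1](OC)[O:7][CH2:4][C@H:9](Cl)[CH:6]=[CH2:2]`. As drawn, from left to right, this step is an allylboration of an aldehyde.

The left-hand molecule, `CO[B:1]([CH2:2]/[CH:6]=[CH:9]/Cl)OC`, is a boron compound. B1 carries two methoxy groups through their oxygens and one carbon, C2, which is a methylene group. C2 is joined to C6, and C6 is joined by a double bond to C9. C9 carries a chlorine and one hydrogen, and the double bond is drawn with C2 and the chlorine on opposite sides. The partner, `[CH2:4]=[O:7]`, is formaldehyde: C4 carries two hydrogens and a double bond to O7, and neither atom has any other group on it.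

The carbon that C4 joins is C9, the chlorine-bearing end of the double bond, and not C2, the carbon that holds the boron. O7 joins B1. In the same step C2-B1 breaks, C6-C2 rises to a double bond, C9-C6 drops to a single bond and O7-C4 drops to a single bond. At the saddle point the reacting atoms, in the order B1, C2, C6, C9, C4, O7, form a ring of six atoms, in a chair.

The product is `[CH2:2]=[CH:6][C@@H:9](Cl)[CH2:4][O:7][B:1](OC)OC`. C9 now bears the chlorine, one hydrogen, C4 and C6, and it is a stereocentre, drawn as one configuration. The carbon-carbon double bond now ends in the methylene group C2, and B1 bears three oxygens and no carbon.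

Barriers from the complex of the two partners, in electronic energy, in the gas phase, on geometries optimised at B3LYP-D3(BJ)/def2-SVP. The two molecules first bind to a complex that lies 8.1 kcal/mol below them at M06-2X/def2-TZVP; from the separated molecules the saddle point stands at 1.0 kcal/mol: the barriers here count from the complex, where the climb starts. This step's barrier is 9.1 kcal/mol at M06-2X/def2-TZVP and 10.0 kcal/mol at ωB97M-V/def2-TZVP: it moves by +0.9 kcal/mol. The class's own record, 112 steps computed alike: a median move of +1.8 kcal/mol, eight of ten from +0.8 kcal/mol to +2.5 kcal/mol: this step lies inside that span. The barrier at M06-2X/def2-TZVP with the class's median added came within 1.0 kcal/mol of the barrier at ωB97M-V/def2-TZVP in eight of ten or more of these steps: allow for as much on a next step of the class. This step's own sum, 10.9 kcal/mol, misses its barrier at ωB97M-V/def2-TZVP by 0.9 kcal/mol: within the allowance; taken as it is, the barrier at M06-2X/def2-TZVP misses that at ωB97M-V/def2-TZVP by 0.9 kcal/mol; this step is itself among the 112 steps counted.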